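What changes in `O=[C:8]([CH:2]=[N+:3]=[N-:6])[CH2:1]Cc1ccncc1>>[N:6]#[N:3].O=[C:8]=[CH:2][CH2:1]Cc1ccncc1`, and how high is the barrier of this step?

C1-C2 has to be made, and C1-C8 and C2-N3 have to be broken. As drawn, from left to right, this step is a Wolff rearrangement.

The reactant is one neutral molecule, a diazo ketone with a pyridine ring at the other end of its chain. Reading along the chain from that ring, the six-membered ring, with its one ring nitrogen, is attached through the carbon opposite that nitrogen to an unlabelled methylene group. This group is joined to the methylene carbon C1, C1 to the carbonyl carbon C8, and C8 to C2. C8 bears the carbonyl oxygen, C1 and C2, and it has no hydrogen. C2 bears one hydrogen and the diazo group, made up of N3 and N6, with the formal positive charge on N3 and the formal negative charge on N6. C1 bears two hydrogens. These stay in place, as does the hydrogen on C2, and none of the bonds of the pyridine ring stands among those that change.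

In the same step, C8-C2 rises to a double bond and N3-N6 rises to a triple bond. N3 and N6 leave as dinitrogen, a neutral molecule that carries neither formal charge. The other product is a ketene. Its new bond joins C1 to C2, which now bears C1, its hydrogen and a double bond to C8, while C8 has two neighbours, the oxygen and C2, each through a double bond.

The geometries come from B3LYP-D3(BJ)/def2-SVP; the barriers, electronic energies in the gas phase, count from the reactant at its lowest located minimum. This step's barrier reads 44.2 kcal/mol at B3LYP-D3(BJ)/def2-SVP and 35.2 kcal/mol at ωB97M-V/def2-TZVP, a move by -9.0 kcal/mol. Its class, 101 steps computed alike, has a median of -10.2 kcal/mol for that change, with eight of ten from -11.1 kcal/mol to -8.2 kcal/mol: this step lies inside that span. In eight of ten or more of these steps the class's median, added to the barrier at B3LYP-D3(BJ)/def2-SVP, gave the barrier at ωB97M-V/def2-TZVP to within 2.0 kcal/mol: on a next step of the class computed alike allow for that much. This step's own sum, 34.0 kcal/mol, misses its barrier at ωB97M-V/def2-TZVP by 1.2 kcal/mol: within the allowance; taken as it is, the barrier at B3LYP-D3(BJ)/def2-SVP misses that at ωB97M-V/def2-TZVP by 9.0 kcal/mol; this step is one of the 101 steps counted.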